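`C[c:4]1[n:5][cH:7][cH:10][n:11][n:2]1.C[Se][CH:9]=[CH2:1]>>C[Se][C@@H:9]1[C@:4]2(C)[N:5]=[CH:7][C@@H:10]([N:11]=[N:2]2)[CH2:1]1`

`c1ccc(-[c:4]2[n:5][cH:7][cH:10][n:11][n:2]2)cc1.C[Se][CH:9]=[CH2:1]>>C[Se][C@@H:9]1[C@:4]2(c3ccccc3)[N:5]=[CH:7][C@@H:10]([N:11]=[N:2]2)[CH2:1]1`

One class holds both reactions shown: taken from left to right as drawn, either one is a Diels-Alder reaction of an azine with an alkene or allene.

Note to self, what stays the same in both: one partner on the left-hand side is the alkene, with a methylselanyl group on C9 and a methylene end at C1. The other partner is a six-membered ring of C4, N5, C7, C10, N11 and N2, three carbons and three nitrogens, with N2 and N11 adjacent. In the methyl member and in the phenyl member alike, two molecules stand on the left-hand side and one on the right-hand side. That one molecule is a bicycle with bridgeheads C4 and C10, joined by three two-atom bridges: N5 and C7, N2 and N11, C9 and C1.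

Two bonds form: C4-C9 and C10-C1. The drawing has no bond that breaks. C9-C1 drops to a single bond. N2-N11 rises to a double bond, and so does N5-C7. C4-N2, C4-N5, N11-C10 and C7-C10 are single bonds on the right-hand side.

The one group that changes is the one on C4: a methyl group in the methyl member, a phenyl group, attached through one of its ring carbons, in the phenyl member. On both sides it sits directly on an atom whose bonds change. On the left-hand side C4 is a ring carbon between N2 and N5. On the right-hand side C4 is a bridgehead bonded to N2, N5, C9 and that group, and C9 is the neighbour carrying the selenium.

The level B3LYP-D3(BJ)/def2-SVP and the gas phase are common to the four reaction energies; which member has the lower, that is the more negative, reaction energy is said only for differences above 1.0 kcal/mol; structures are not part of the comparison: reactants and products are those of B3LYP-D3(BJ)/def2-SVP, and so are the harmonic frequencies; either member's reaction energy is a difference between the separate, relaxed molecules of the two sides: right-hand side less left-hand side; in the free energies the temperature is 298.15 K and each molecule is an ideal gas at 1 atm; two molecules end as one in both reactions: translation and rotation are given up for vibration, a loss of entropy that the free energy counts and the electronic energy does not.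

The methyl member's reaction energy in electronic energy amounts to -14.1 kcal/mol, the phenyl member's to -10.7 kcal/mol: the methyl member is lower in reaction energy by 3.4 kcal/mol.

Taken in free energy, the reaction energy is 4.7 kcal/mol in the methyl member's case and 7.3 kcal/mol in the phenyl member's; the difference comes to 2.6 kcal/mol, and the lower value belongs to the methyl member.

Subtracting the methyl member's reaction energy from the phenyl member's gives the energy of a formal exchange: the phenyl member's reaction forwards, the methyl member's backwards.

Between electronic energy and free energy the shifts in reaction energy are +18.8 kcal/mol for the methyl member, +18.0 kcal/mol for the phenyl member: the difference goes from +3.4 kcal/mol to +2.6 kcal/mol, a change of 0.8 kcal/mol.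

For 319 counted pairs from 277 reactions of the class, one reaction energy shifts by 18.9 kcal/mol and a pair's difference by 0.6 kcal/mol (median sizes); in eight pairs out of ten the difference changes by 1.1 kcal/mol at most; a lower member can be named in electronic energy in 233 pairs: in free energy the same member is lower in 213, the other in none, and the call is too close in 20; the pairs counted for the class include this pair.

In the case of one more pair from this class, the difference in electronic energy serves as the estimate in free energy, to within 1.1 kcal/mol eight times out of ten; of the 233 ranked pairs the ranking survives in 213; single reaction energies are shifted at least twice as much, 18.9 kcal/mol against 0.6 kcal/mol in the median; the 1.1 kcal/mol reflects how the differences scatter, not how accurate the harmonic treatment is.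

Carried over unchanged, this pair's difference would be off by 0.8 kcal/mol, within the 1.1 kcal/mol allowed; the methyl member stays the lower member, in electronic energy and in free energy.

How often such an estimate holds was counted on some computed cases of the class; for further cases it may hold less often.

On the same geometries the more reliable ωB97M-V/def2-TZVP gives electronic reaction energies of -17.3 kcal/mol for the methyl member and -16.3 kcal/mol for the phenyl member. By those values the two reaction energies are too close to rank. In free energy, by the same corrections as above, they become +1.5 kcal/mol for the methyl member and +1.7 kcal/mol for the phenyl member, so there the two reaction energies are too close to rank.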